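What can I read off the two sides of this step, and which bonds are new or gone?

Start with the groups at the reacting atoms in `CC/[N:8]=[C:9](\C)[O:5][C:3](C)=O`, an isoimide. N8 bears an ethyl group and is double-bonded to C9. C9 bears a methyl group and O5. O5 links C9 to C3, and C3 is the carbonyl carbon of an acetyl group, with its own methyl group and doubly bonded oxygen. The other side, `CC[N:8]([C:9](C)=[O:5])[C:3](C)=O`, is an imide. N8 bears the ethyl group and two acetyl groups, whose carbonyl carbons are C9 and C3, and O5 is the carbonyl oxygen on C9. As drawn, from left to right, this step is a Mumm rearrangement. Between the two sides, C3 passes from O5 to N8: N8-C3 forms and O5-C3 breaks. C9-O5 rises to a double bond, and C9-N8 drops to a single bond.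

The geometries come from B3LYP-D3(BJ)/def2-SVP and stay the same at both levels; the comparison is of electronic energies in the gas phase; by reaction energy is meant the difference between the reactant and the product, each at its lowest located minimum. This step's reaction energy is -17.1 kcal/mol at B3LYP/def2-SVP and -19.5 kcal/mol at B3LYP-D3(BJ)/def2-SVP: a shift of -2.4 kcal/mol. Among the 147 steps counted for this class, the shift has its median at -2.5 kcal/mol; -3.3 kcal/mol to -1.1 kcal/mol holds eight of ten; among those counted, this step lies inside that span. With a further step of this class in hand, the reaction energy at B3LYP-D3(BJ)/def2-SVP is estimated as the one at B3LYP/def2-SVP less 2.5 kcal/mol, usually to within 1.4 kcal/mol (how far the span above reaches from its median); the margin tells how well the one level can stand in for the other in this class, not how accurate either is. Worked on this step, -17.1 kcal/mol less 2.5 kcal/mol makes -19.6 kcal/mol; at B3LYP-D3(BJ)/def2-SVP the calculation gives -19.5 kcal/mol; the difference, 0.1 kcal/mol, is inside the margin.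

How often such an estimate holds was counted on some computed cases of the class; for further cases it may hold less often.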